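`C[Si](C)(C)[C:1](=[O:10])[CH:3]=[C:9]=[O:6].C[C:7](C(F)(F)F)=[O:8]`

Start with the groups you can read off the drawing: a trimethylsilyl group sits on the carbonyl carbon C1 of one molecule, and a methyl group and a trifluoromethyl group sit on the carbonyl carbon C7 of the other. Here are both sides: `C[Si](C)(C)[C:1](=[O:10])[CH:3]=[C:9]=[O:6].C[C:7](C(F)(F)F)=[O:8]>>C[Si](C)(C)[C:1]1=[CH:3][C:9](=[O:6])[O:8][C@@:7](C)(C(F)(F)F)[O:10]1`. The step drawn here, read from left to right, is a [4+2] cycloaddition of an alpha-oxoketene with a carbonyl compound to a 1,3-dioxin-4-one.

What is the molecule with the silicon? It has two carbonyl-type ends: C1 with O10, and the ketene carbon C9 with O6. Between them stands C3, which bears one hydrogen. And its partner? A ketone, with C7 double-bonded to O8. What do you find on the right? One molecule, holding a six-membered ring in which C1, C3, C9, O8, C7 and O10 stand in that order. Which bonds are new? Two: O10-C7 forms and C9-O8 forms. Each of them joins an oxygen of one molecule to a carbon of the other. What happens to the double bonds of the left side? O10-C1 drops to a single bond, C3-C9 drops to a single bond, and C7-O8 drops to a single bond. Meanwhile C1-C3 rises to a double bond, the one carbon-carbon double bond of the ring. And C7? On the right it carries four different groups, which makes it a stereocentre, and the product is drawn as one of its two mirror forms.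

For both reaction energies the reactant side's energy is taken off the product side's: a difference between the separate, relaxed molecules of the two sides; a single level serves throughout, B3LYP-D3(BJ)/def2-SVP in the gas phase, for geometries and harmonic frequencies too; the class is one in which two molecules become one; free energies are for ideal gases at 298.15 K, each species at 1 atm. The correction of this step is +19.8 kcal/mol: its reaction energy is -37.3 kcal/mol in electronic energy and -17.5 kcal/mol in free energy. The entropy term alone comes to +16.6 kcal/mol: the product is one molecule where two moved and turned freely, and that motion is now vibration; zero-point energy and thermal enthalpy make up the other +3.2 kcal/mol of the correction. Leaving the class aside and counting all 22,021 computed steps in which two molecules become one, none larger than 28 non-hydrogen atoms, +18.1 kcal/mol is the median correction, and from +16.1 kcal/mol to +19.7 kcal/mol lie four in five; for a similar step of a class not counted here: add 18.1 kcal/mol to its electronic reaction energy; margin 2.0 kcal/mol. That count is mostly of cycloadditions, though, and a whole class of any kind can lie outside its margin, often at about 15 kcal/mol. Counting this class alone, 473 steps give a median correction of +19.7 kcal/mol, four in five between +18.8 kcal/mol and +20.5 kcal/mol; this step's own correction lies inside that range. To estimate the reaction energy in free energy of a further step of this class, add 19.7 kcal/mol to its electronic reaction energy and allow 0.9 kcal/mol, as far as that range reaches from the median; it is the correction's spread that the margin measures: how accurate the reaction energy is at this level is another matter. On this step, by the count of molecules alone, -37.3 kcal/mol plus 18.1 kcal/mol gives -19.2 kcal/mol, 1.7 kcal/mol from the computed -17.5 kcal/mol: inside the count's margin of 2.0 kcal/mol. By the class's rule the estimate is -37.3 kcal/mol plus 19.7 kcal/mol, or -17.6 kcal/mol: a gap of 0.1 kcal/mol to the computed -17.5 kcal/mol, inside that rule's margin of 0.9 kcal/mol; here the class's rule comes nearer.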